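`COC(=O)O[C@@H:8]1[CH2:9][N:6](C)[C:7]1=O`

You are looking for C8-C7 and C9-N6, the two bonds that have to break, in this reaction: `COC(=O)O[C@@H:8]1[CH2:9][N:6](C)[C:7]1=O>>COC(=O)O[CH:8]=[CH2:9].C[N:6]=[C:7]=O`. The step drawn here, read from left to right, is a [2+2] cycloreversion of a beta-lactam to an alkene and an isocyanate.

What is the reactant, `COC(=O)O[C@@H:8]1[CH2:9][N:6](C)[C:7]1=O`? It is the beta-lactam, a ring of four atoms: three carbons and one nitrogen. Start at C7, the carbonyl carbon, bonded to N6 and to C8. N6 carries a methyl group and is bonded to C9, a methylene carbon, and C9 is bonded to C8. What sits on C8? One hydrogen and an oxygen, and that oxygen belongs to a carbonate group that ends in a methoxy group. C8 is also a stereocentre as drawn. What do you get on the product side? Two molecules. The alkene `[CH2:9]=[CH:8]OC(=O)OC` holds C8 and C9, with the carbonate oxygen and one hydrogen on C8 and two hydrogens on C9. The isocyanate `C[N:6]=[C:7]=O` holds N6 and C7, with the methyl group on N6 and the oxygen on C7. Which bonds are new there? C8-C9 rises to a double bond, and N6-C7 rises to a double bond, each between atoms already joined in the ring.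

Reaction energies are differences between the separate, relaxed molecules of the two sides; only the level of the energy changes: the geometries are those of B3LYP-D3(BJ)/def2-SVP; the energies are electronic, in the gas phase. The reaction energy of this step is 9.1 kcal/mol at B3LYP/def2-SVP, 15.0 kcal/mol at B3LYP-D3(BJ)/def2-SVP; that is a shift of +5.9 kcal/mol. Among the 46 steps counted for this class, the shift has a median of +5.2 kcal/mol, eight of ten from +4.4 kcal/mol to +6.2 kcal/mol; this step is among those counted and lies inside that span. Given a further step of the class, the estimate of the reaction energy at B3LYP-D3(BJ)/def2-SVP is the value at B3LYP/def2-SVP plus 5.2 kcal/mol, with a margin of 1.0 kcal/mol, as far as that span reaches from the median; the margin tells how well the one level can stand in for the other in this class, not how accurate either is. On this step: 9.1 kcal/mol plus 5.2 kcal/mol gives 14.3 kcal/mol; the calculation at B3LYP-D3(BJ)/def2-SVP has 15.0 kcal/mol, a gap of 0.7 kcal/mol, inside the margin.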